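Study notes on one step, for later me. The drawn step: `N#C[C:7]1=[C:3]([N+](=O)[O-])[C@H:8]2O[C@@H:1]1[CH:9]=[CH:2]2>>N#C[c:7]1[c:3]([N+](=O)[O-])[cH:8]o[cH:1]1.[CH:2]#[CH:9]`.

The forecaster pictured a two-carbon bridge lifting off a bicyclic core. Reading the drawing myself, the left side is `N#C[C:7]1=[C:3]([N+](=O)[O-])[C@@H:8]2[CH:2]=[CH:9][C@H:1]1O2`. C1 and C8 are the bridgehead carbons, and the ring oxygen links them. C9 and C2 form the carbon bridge, with C9 bound to C1 and C2 bound to C8. The other link between the bridgeheads runs through C7 and C3, which share a double bond. C7 bears the cyano group and C3 bears the nitro group. C1, C8, C9 and C2 each carry one hydrogen; C7 and C3 carry none. The right side is `N#C[c:7]1[cH:1]o[cH:8][c:3]1[N+](=O)[O-]` plus `[CH:2]#[CH:9]`. Two bonds break, C8-C2 and C1-C9, and the oxygen keeps its bonds to C1 and C8. C9-C2, a double bond as drawn, ends as the triple bond of acetylene. In the furan, C8-C3 and C7-C1 rise to double bonds, and C3-C7 drops to a single bond. Both substituents ride along into the furan.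

The step drawn here, read from left to right, is a retro-Diels-Alder loss of an alkyne from a 7-oxanorbornadiene to a furan.

The forecaster reasoned that the cyano and nitro groups sat on carbons that stay behind. It argued that those groups were remote from the breaking bonds and that any strong asymmetry would mostly cancel. The two distances should be close to each other at the transition state. The forecaster thought C1-C9 might be marginally longer since C1 adjoins the cyano-bearing carbon. The fragments should still be bonded to each other at that point. The forecaster reasoned that bare acetylene would be a high-energy fragment to release. The forecaster concluded that the transition state should be neither early nor late but central. The forecaster argued that the bicyclic framework would have to be pried open. The gain from forming the furan should be only partly realised at the transition state. Those two points should fix the height of the barrier.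

So three questions to carry into the calculation: how long do the two breaking bonds get, how high is the climb, and where on the path does the saddle point sit?

Lengths come in here. The calculation starts from a C8-C2 distance of 1.55 Å at the reactant end of the path and a C1-C9 distance of 1.55 Å. Next comes a C8-C2 distance of 2.09 Å at the transition state. The forecast of 2.20 Å for C8-C2 came out 0.11 Å too long, which counts as a hit. The other breaking bond shows a C1-C9 distance of 2.21 Å. The forecast of 2.23 Å for C1-C9 came out 0.02 Å too long, which counts as a hit. Side by side, C1-C9 at the transition state, 2.21 Å, is longer than C8-C2, 2.09 Å.

Energies now: energies are given in electronic energy at ωB97M-V/def2-TZVP//B3LYP-D3(BJ)/def2-SVP in the gas phase and a barrier is counted from the reactant at its lowest located minimum, unless something else is named. For the step as a whole the computed value is a reaction energy of 17.4 kcal/mol at ωB97M-V/def2-TZVP//B3LYP-D3(BJ)/def2-SVP in the gas phase, in electronic energy, between the separate, relaxed molecules of the two sides. The climb comes out as a barrier of 41.4 kcal/mol at ωB97M-V/def2-TZVP//B3LYP-D3(BJ)/def2-SVP in the gas phase, in electronic energy, above the reactant at its lowest located minimum. The blind forecast of 32.0 kcal/mol for the barrier in electronic energy above the reactant at its lowest located minimum at ωB97M-V/def2-TZVP//B3LYP-D3(BJ)/def2-SVP in the gas phase came out 9.4 kcal/mol too low.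

How far has the skeleton moved at the top of the climb? The bond orders are of Wiberg's kind, in the IAO basis and the charges are IAO charges, at B3LYP-D3(BJ)/def2-SVP. The two breaking bonds show a bond order of 0.41 for C8-C2 at the transition state and a bond order of 0.36 for C1-C9. Between the bridge carbons stands a bond order of 2.49 for C9-C2. The ring that becomes the furan carries a bond order of 1.26 for C8-C3, a bond order of 1.27 for C7-C1 and a bond order of 1.39 for C3-C7.

What do the charges do on the four carbons at the breaking bonds? One bridgehead carbon has 0.08 e on C8 at the reactant end of the path and 0.07 e on C8 at the transition state. The other bridgehead carbon has 0.09 e on C1 at the reactant end of the path and 0.07 e on C1 at the transition state. One bridge carbon has -0.15 e on C9 at the reactant end of the path and -0.20 e on C9 at the transition state. The other bridge carbon has -0.14 e on C2 at the reactant end of the path and -0.20 e on C2 at the transition state.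

That leaves the third question, the place of the saddle point on the path. C8-C2 has covered 57% of the way to its product bond order. C1-C9 has covered 63% of the way to its product bond order. On average the two breaking bonds stand at 60% of their change in bond order. The blind forecast that the transition state would be central does not hold: the saddle point is late.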